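The bonds to make and break are read from `C/[N:9]=[N+:8](\C)[N-:3]C(=O)C(F)(F)F.N#CC[CH:1]=[CH2:2]>>C[N:9]1[N:8](C)[N:3](C(=O)C(F)(F)F)[CH2:2][C@H:1]1CC#N`: N9-C1 and N3-C2 are new, and no bond is lost outright. As drawn, from left to right, this step is a 1,3-dipolar cycloaddition of an azimine to an alkene.

The left-hand molecule, `C/[N:9]=[N+:8](\C)[N-:3]C(=O)C(F)(F)F`, is a chain of three nitrogens, N9, N8 and N3. N9 carries a methyl group and is double-bonded to N8. N8 also carries a methyl group, and it has a formal positive charge. N3, at the other end of the chain, has a formal negative charge and carries a trifluoroacetyl group, attached through the carbonyl carbon. The partner, `[CH2:2]=[CH:1]CC#N`, is allyl cyanide, a terminal alkene: C2 is a methylene end, and C1 bears one hydrogen and a cyanomethyl group.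

The product, `C[N:9]1[C@H:1](CC#N)[CH2:2][N:3](C(=O)C(F)(F)F)[N:8]1C`, is a saturated ring of five atoms, three nitrogens and two carbons. N9-C1 is the new bond from N9 to the alkene carbon with the cyanomethyl group, and N3-C2 is the new bond from the acylated nitrogen to the methylene end. N9-N8 drops to a single bond. C1-C2 drops to a single bond as well. The formal charges on N8 and N3 are gone on the product side, where all three nitrogens are neutral. C2 is now a ring methylene. C1 is a ring carbon with one hydrogen, drawn with a defined configuration as a new stereocentre.

Reaction energies are differences between the separate, relaxed molecules of the two sides; only the level of the energy changes: the geometries are those of B3LYP-D3(BJ)/def2-SVP; the energies are electronic, in the gas phase. From B3LYP-D3(BJ)/def2-SVP to ωB97M-V/def2-TZVP this step's reaction energy goes from -46.9 kcal/mol to -47.1 kcal/mol; the shift is -0.2 kcal/mol. Within the class, over 232 counted steps, the same change of level shifts the reaction energy by -1.5 kcal/mol in the median, by -2.9 kcal/mol to -0.2 kcal/mol in eight of ten; among those counted, this step lies at the upper end of that span. With a further step of this class in hand, its reaction energy at B3LYP-D3(BJ)/def2-SVP less 1.5 kcal/mol stands for the one at ωB97M-V/def2-TZVP, with a margin of 1.4 kcal/mol, that span's farthest reach from its median; the margin is on the shift between the two levels alone, not on how accurate either level is. This step by the rule: -46.9 kcal/mol less 1.5 kcal/mol comes to -48.4 kcal/mol; the calculation at ωB97M-V/def2-TZVP has -47.1 kcal/mol, a gap of 1.3 kcal/mol, inside the margin.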